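Question: what do the two molecules of this step become, atom by atom and bond by bond, and what is its reaction energy?

The nitrone `C/[CH:8]=[N+:3](/C)[O-:5]` carries a methyl group on its carbon C8 and another methyl group on its nitrogen N3, and its oxygen O5 bears a formal negative charge against the formal positive charge on N3. The partner `CCS(=O)(=O)[C:6]#[N:4]` carries an ethylsulfonyl group on C6, the carbon of its cyano group, and the nitrogen of that cyano group is N4. The product side holds one molecule, `CCS(=O)(=O)[C:6]1=[N:4][C@H:8](C)[N:3](C)[O:5]1`. The step drawn here, read from left to right, is a 1,3-dipolar cycloaddition of a nitrone to a cyano group.

On the left, C8-N3 is a double bond and N4-C6 is a triple bond. Two bonds form: C8-N4 joins the carbon of the nitrone to the nitrogen of the cyano group, and O5-C6 joins the oxygen of the nitrone to the carbon of the cyano group. None of the drawn bonds breaks. C8-N3 drops to a single bond. N4-C6 stands as a double bond in the product. The product's ring has five members: O5, C6, N4, C8 and N3. Both formal charges of the nitrone are gone on the product side. C8 is drawn there as a stereocentre, with one configuration given.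

The geometries, the harmonic frequencies and the energies all come from one level, B3LYP-D3(BJ)/def2-SVP in the gas phase; throughout this class two molecules become one; for both reaction energies the reactant side's energy is taken off the product side's: a difference between the separate, relaxed molecules of the two sides. This step's reaction energy is -33.3 kcal/mol in electronic energy and -29.5 kcal/mol with zero-point energy: a correction of +3.8 kcal/mol. Every vibration keeps some energy even at absolute zero, its zero-point energy; two molecules end as one, so free motion has turned into further vibrations, and the product side holds more zero-point energy. Leaving the class aside and counting all 22,029 computed steps in which two molecules become one, none larger than 28 non-hydrogen atoms, the corrections have their median at +4.5 kcal/mol; +3.4 kcal/mol to +5.6 kcal/mol holds four in five; where no class is known, add 4.5 kcal/mol to the electronic reaction energy and keep a margin of 1.1 kcal/mol. That count is mostly of cycloadditions, though, and a whole class of any kind can lie outside its margin. Counting this class alone, 67 steps give a median correction of +3.6 kcal/mol, four in five between +3.3 kcal/mol and +3.8 kcal/mol; this step lies at the upper end of that range. The class's rule gives a further step's reaction energy with zero-point energy as its electronic reaction energy plus 3.6 kcal/mol, give or take 0.3 kcal/mol, as far as that range reaches from the median; it is the correction's spread that the margin measures: how accurate the reaction energy is at this level is another matter. Here the rule by the count of molecules yields -28.8 kcal/mol and the calculation -29.5 kcal/mol: a gap of 0.7 kcal/mol, inside that rule's margin of 1.1 kcal/mol. By the class's median, -33.3 kcal/mol plus 3.6 kcal/mol, the estimate for this step is -29.7 kcal/mol: a gap of 0.2 kcal/mol to the computed -29.5 kcal/mol, inside the class's margin of 0.3 kcal/mol; of the two the class's rule lands nearer.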